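Student: How close can one come to the barrier and the transition state of this oxygen shift from the drawn structures alone?

Let us begin with what the forecaster could see, and what was hidden from it. It had the two structures, the list of bonds that change, the level and the medium. It had no number from the calculation. The reaction is `C/[C:9](O)=[C:3](\C)[C:6](=[O:2])[O:8]O>>C[C:9](O)([O:8]O)[C:3](C)=[C:6]=[O:2]`. The reactant `C/[C:9](O)=[C:3](\C)[C:6](=[O:2])[O:8]O` carries a peracid group on C6 and a hydroxy group on C9, with C3 between them. In the product `C[C:3](=[C:6]=[O:2])[C:9](C)(O)[O:8]O` the hydroperoxy group stands on C9, and C3, C6 and O2 make up a ketene unit. Read bond by bond, C9-O8 forms and C6-O8 breaks. C9-C3 drops to a single bond, and C6-C3 rises to a double bond. The atoms O8, C6, C3 and C9 close a ring of four atoms at the transition state.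

From this the forecaster reasoned toward its guesses. It pictured O8 bridging C6 and C9 in one move while the double bond moved over. The forecaster thought that the hydroxy group would help C9 to take up the incoming oxygen. It reasoned that the peracid carbon-oxygen bond should be weak (a mistake, since the weak bond of a peracid is the oxygen-oxygen bond) and polarized, so that O8 should leave readily. Against this, the forecaster judged the four-membered arrangement a poor geometry, and it expected the conjugation between enol and carbonyl group to be given up on the way. The forecaster assumed that the product would lie above the reactant, since a ketene would replace a conjugated system. An uphill step through such a ring should, it argued, have a late transition state. The breaking bond was expected to be stretched well past its normal length, and the forming bond was expected to be somewhat longer still. For a four-centre oxygen migration the forecaster expected a high barrier.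

Now to the calculation, starting with the course of the path: the path has a single stage, and along the path C9-O8 and C6-O8 change together. The geometry of the saddle point has 1.92 Å for C9-O8 and 1.59 Å for C6-O8 at the transition state. For scale, the calculation gives C6-O8 measuring 1.35 Å at the reactant end of the path, and it gives C9-O8 measuring 1.42 Å at the product end of the path.

How far have the bonds come at that point? A convention is needed here: by bond order is meant the Wiberg bond order in the IAO basis, by charge the IAO charge, at B3LYP-D3(BJ)/def2-SVP. The calculation gives a C9-O8 bond order of 0.38 at the transition state and a C6-O8 bond order of 0.65. On this scale, the two forming and breaking bonds have made 40% of their change in bond order on average. The carbon frame of the ring shows a C9-C3 bond order of 1.10 and a C6-C3 bond order of 1.39. The charges tell where the electrons go. The calculation finds C9 with a charge of 0.25 e at the reactant end of the path and C9 with a charge of 0.42 e at the transition state. For the migrating oxygen it finds O8 with a charge of -0.15 e at the reactant end of the path and O8 with a charge of -0.20 e at the transition state.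

The question of height comes next, and with it a second convention: the level is ωB97M-V/def2-TZVP//B3LYP-D3(BJ)/def2-SVP in the gas phase and the energies are given in electronic energy, unless something else is named; a barrier is counted from the minimum at the reactant end of the path. The climb comes out as a barrier of 48.5 kcal/mol in electronic energy above the minimum at the reactant end of the path at ωB97M-V/def2-TZVP//B3LYP-D3(BJ)/def2-SVP in the gas phase. Across the step the calculation gives a reaction energy of 19.7 kcal/mol in electronic energy between the minima at the two ends of the path at ωB97M-V/def2-TZVP//B3LYP-D3(BJ)/def2-SVP in the gas phase. How much hangs on the functional? On this one geometry the barrier in electronic energy above the minimum at the reactant end of the path in the gas phase comes to 47.9 kcal/mol at B3LYP-D3(BJ)/def2-SVP, 51.6 kcal/mol at M06-2X/def2-TZVP and 48.5 kcal/mol at ωB97M-V/def2-TZVP.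

What remains are the verdicts, item by item. On the height: the blind forecast of 46.0 kcal/mol for the barrier in electronic energy above the minimum at the reactant end of the path at ωB97M-V/def2-TZVP//B3LYP-D3(BJ)/def2-SVP in the gas phase came out 2.5 kcal/mol too low. On the place of the saddle point along the path: the blind forecast that the transition state would be late does not hold: this is a central transition state. On the forming bond: the blind forecast of 1.95 Å for C9-O8 at the transition state came out 0.03 Å too long, which counts as a hit. On the breaking bond: the forecast of 1.85 Å for C6-O8 came out 0.26 Å too long.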